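At the reactant end two molecules lie side by side: `[CH2:1]=[N+:4]=[N-:5]`, with a methylene end C1, a central nitrogen N4 that carries the formal positive charge and a terminal nitrogen N5 that carries the negative one, and `C[C:7](C1CC1)=[CH2:9]`, an alkene whose carbon C7 bears a methyl group and a cyclopropyl ring and whose other end, C9, is a plain methylene group. The product is `C[C@@:7]1(C2CC2)[CH2:1][N:4]=[N:5][CH2:9]1`.

Which bonds must change to get there? Reading the two sides against each other, C1-C7 forms and N5-C9 forms. C7-C9 drops to a single bond, and C1-N4 drops to a single bond as well. The atoms C1, N4, N5, C9 and C7 end up joined in a ring, with the methyl group and the cyclopropyl ring both still on C7.

That leaves open questions. How many stages does the path have? Where on it does the transition state lie? How do the two new bonds stand there relative to each other? How high is the barrier?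

Two conventions are needed to follow the path. For the energies, unless something else is named, an energy here is an electronic energy at B3LYP-D3(BJ)/def2-SVP in the gas phase, and a barrier is counted from the complex of the two partners. For the bonding, the charges are IAO charges and the bond orders are of Wiberg's kind, in the IAO basis.

The place to look at the start of the stretch is the pair of gaps between the two molecules, from C1 to C7 and from N5 to C9. In the calculation, at 1% of the stretch of the path in which the bonds change the electronic energy at B3LYP-D3(BJ)/def2-SVP in the gas phase is 9.0 kcal/mol above the complex of the two partners, with C1-C7 at 2.68 Å (bond order 0.05), N5-C9 at 2.62 Å (0.05).

How many stages lie beyond this point? According to the computed bond orders, along the path the bonds change in one stage.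

Where does the top of the path lie? The reacting atoms form a ring of five atoms at the transition state, and the transition state lies at 39% of the stretch of the path in which the bonds change. On its character, judged by how far the bond changes have come, the transition state is early.

The same two gaps are worth reading at the top itself. There, at 39% of the stretch of the path in which the bonds change the electronic energy at B3LYP-D3(BJ)/def2-SVP in the gas phase is 19.4 kcal/mol above the complex of the two partners, with C1-C7 at 2.23 Å (bond order 0.35), N5-C9 at 2.28 Å (0.32).

How do the two new bonds compare at that point? By their bond orders, C1-C7 and N5-C9 are about equally far along at the transition state.

How high is the climb? The path itself has a barrier of 19.4 kcal/mol in electronic energy above the complex of the two partners at B3LYP-D3(BJ)/def2-SVP in the gas phase. A single-point energy on the same geometries yields a barrier of 22.1 kcal/mol in electronic energy above the complex of the two partners at ωB97M-V/def2-TZVP//B3LYP-D3(BJ)/def2-SVP in the gas phase.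

What remains is the product end, where the question is how close the two contacts have come to the ring bonds drawn in the product. Close to the end of the stretch, at 96% of the stretch of the path in which the bonds change the electronic energy at B3LYP-D3(BJ)/def2-SVP in the gas phase is 17.7 kcal/mol below the complex of the two partners, with C1-C7 at 1.62 Å (bond order 0.93), N5-C9 at 1.69 Å (0.90).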